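What barrier does the step `CC1(C2OCCO2)C[C:5](=[O+:1][O-:6])C1>>CC1(C2OCCO2)C[C:5]2(C1)[O:1][O:6]2` carry, and where does that barrier stand among the steps of its class?

As drawn, from left to right, this step is a closure of a carbonyl oxide to a dioxirane.

C5-O6 has to be made, and C5-O1 drops to a single bond. In the reactant `CC1(C2OCCO2)C[C:5](=[O+:1][O-:6])C1`, C5 is a member of a four-membered carbocycle, joined to two ring methylene groups and doubly bonded to O1. O1 carries the formal positive charge and is singly bonded to O6, which carries the formal negative charge. Across the four-membered ring from C5 stands a quaternary carbon. It bears a methyl group and a five-membered cyclic acetal, attached through the carbon between the two acetal oxygens. The product `CC1(C2OCCO2)C[C:5]2(C1)[O:1][O:6]2` has a new three-membered ring made up of C5, O1 and O6, and it has no formal charges. C5 now bears two oxygens and is the spiro atom shared by the new ring and the four-membered ring.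

Geometries from B3LYP-D3(BJ)/def2-SVP; on them electronic energies in the gas phase, barriers from the reactant at its lowest located minimum. At M06-2X/def2-TZVP this step's barrier is 19.3 kcal/mol, at ωB97M-V/def2-TZVP 16.8 kcal/mol: a move by -2.5 kcal/mol. Computed alike, 32 steps of its class show a median move of -2.5 kcal/mol; eight of ten are found in the span from -2.8 kcal/mol to -2.3 kcal/mol: this step lies inside that span. For a next step computed alike, put the ωB97M-V/def2-TZVP barrier at the M06-2X/def2-TZVP barrier plus the class's median, allowance 0.3 kcal/mol: no fewer than eight of ten counted steps lay within the allowance. If nothing is added, this step's barrier at M06-2X/def2-TZVP is 2.5 kcal/mol off the one at ωB97M-V/def2-TZVP; the sum comes to 16.8 kcal/mol with the median, 0.0 kcal/mol away: within the allowance. This step is not among the 32 steps counted.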